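Take this step, `C/[N:4]=[N+:3](\C)[N-:2]C(=O)C(F)(F)F.C[C:5](CC#N)=[CH2:8]>>C[N:4]1[N:3](C)[N:2](C(=O)C(F)(F)F)[C@@:5](C)(CC#N)[CH2:8]1`, and look at the groups that sit on its reacting atoms. The step drawn here, read from left to right, is a 1,3-dipolar cycloaddition of an azimine to an alkene.

What do you find on the left-hand molecule? It is an open chain of three nitrogens: N4, N3 and N2. N4 carries a methyl group and is joined to N3 by a double bond. N3, the middle atom, carries another methyl group and the formal positive charge. N2 carries the formal negative charge and a trifluoroacetyl group, bound through its carbonyl carbon.

And the alkene? Its double bond joins C8, a methylene end, to C5, which bears a methyl group and a cyanomethyl group. The cyano group stands one carbon away from C5, on the methylene of that side chain.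

Which bonds are new on the product side? You find two: N4-C8 forms, and N2-C5 forms. What becomes of the two double bonds? N4-N3 drops to a single bond, and C8-C5 drops to a single bond. The formal charges on N3 and N2 are gone, and the product is a neutral molecule. What does it contain? Its ring has five atoms, three nitrogens and two carbons, in the sequence N4, N3, N2, C5, C8. On C5 you now count four different groups: the methyl group, the cyanomethyl group, N2 and C8. The drawing gives that carbon a defined configuration.

By reaction energy is meant the difference between the separate, relaxed molecules of the two sides; the energies are electronic, in the gas phase; one set of geometries, optimised at B3LYP-D3(BJ)/def2-SVP, serves both levels. The reaction energy of this step is -46.5 kcal/mol at B3LYP-D3(BJ)/def2-SVP, -34.1 kcal/mol at B3LYP-D3(BJ)/def2-TZVP: a shift of +12.4 kcal/mol. Among the 232 steps counted for this class, the same change of level shifts the reaction energy by +10.0 kcal/mol in the median, by +8.5 kcal/mol to +11.5 kcal/mol in eight of ten; this step, one of those counted, lies over that span. As to a further step of the class, its reaction energy at B3LYP-D3(BJ)/def2-SVP plus 10.0 kcal/mol stands for the one at B3LYP-D3(BJ)/def2-TZVP, allowing 1.5 kcal/mol, as far as that span reaches from the median; it is the shift's spread that the margin measures: how near either level comes to the true value is another matter. Applied to this step, the rule turns -46.5 kcal/mol into -36.5 kcal/mol (plus 10.0 kcal/mol); at B3LYP-D3(BJ)/def2-TZVP the calculation gives -34.1 kcal/mol; the difference, 2.4 kcal/mol, is outside the margin. With the geometries unchanged, a better level, ωB97M-V/def2-TZVP, gives this step a reaction energy of -45.9 kcal/mol.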